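`FC(F)(F)[C:3]#[N+:7][S-:4].FC(F)(F)Oc1cccc([CH:1]=[O:6])c1`

The bonds to account for are C3-O6 and S4-C1, which form in `FC(F)(F)[C:3]#[N+:7][S-:4].FC(F)(F)Oc1cccc([CH:1]=[O:6])c1>>FC(F)(F)Oc1cccc([C@@H:1]2[S:4][N:7]=[C:3](C(F)(F)F)[O:6]2)c1`. O6-C1 drops to a single bond. C3-N7 is drawn triple on the left and double on the right.

The step drawn here, read from left to right, is a 1,3-dipolar cycloaddition of a nitrile sulfide to a carbonyl group.

Partner A is `FC(F)(F)[C:3]#[N+:7][S-:4]`, which bears C3, S4 and N7, and partner B is `[O:6]=[CH:1]c1cccc(OC(F)(F)F)c1`, which bears C1 and O6.

What sits on the reacting atoms? In partner A, N7 stands between C3 and S4, and C3 carries a trifluoromethyl group. In partner B, C1 carries one hydrogen and an aryl ring with a trifluoromethoxy group in the meta position. C3 and S4 are the ends of the chain, and each end has to bond to one atom of the carbonyl group: C3 to O6, S4 to C1. The product holds a five-membered ring.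

Is there one passage from the partners to this ring, or does an intermediate lie between them? The path has a single stage, and the saddle point has a single imaginary frequency of 354i cm-1.

Which of the new bonds does that mode stretch? C3-O6 makes up 81% of the stretching of the two forming bonds in the imaginary mode, and S4-C1 makes up 19% of the stretching of the two forming bonds in the imaginary mode.

How long are the new contacts at the saddle point? The optimised structure has C3-O6 at 1.90 Å and S4-C1 at 2.74 Å at the transition state. For comparison, the path closes with C3-O6 at 1.36 Å at the product end of the path and S4-C1 at 1.90 Å.

Bond orders are Wiberg bond orders in the IAO basis and charges are IAO charges, at B3LYP-D3(BJ)/def2-SVP.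

How far has each new bond come? The calculation has C3-O6 with a bond order of 0.34 at the transition state and S4-C1 with a bond order of 0.28. The bond order of S4-C1 at the transition state, 0.28, is smaller than that of C3-O6, 0.34. Measured as progress, C3-O6 has made 32% of its change in bond order at the transition state, and S4-C1 has made 30% of its change in bond order. At the transition state, C3-O6 and S4-C1 are about equally far along.

And the two bonds that were already there? This structure has C3-N7 with a bond order of 2.19 at the transition state and O6-C1 with a bond order of 1.53.

Where does the saddle point lie between reactants and product? The transition state is early.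

Which partner gives electrons on the way there? Partner A has given up 0.04 e of charge at the transition state, and partner B has taken up 0.04 e of charge at the transition state.

How high is the pass? Barriers are counted from the complex of the two partners; unless something else is named they are given in electronic energy, in the gas phase, at PBE0-D3(BJ)/def2-TZVP//B3LYP-D3(BJ)/def2-SVP. The step faces a 7.9 kcal/mol barrier in electronic energy above the complex of the two partners at PBE0-D3(BJ)/def2-TZVP//B3LYP-D3(BJ)/def2-SVP in the gas phase.

Where does the step end? The ring closes with a reaction energy in electronic energy between the minima at the two ends of the path at PBE0-D3(BJ)/def2-TZVP//B3LYP-D3(BJ)/def2-SVP in the gas phase that comes to -36.8 kcal/mol.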